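The reaction of the cyclopropyl member, as drawn, is `C1CC1[N+:1](=[CH2:6])[O-:8].FC(F)(F)[C:2]#[N:9]>>FC(F)(F)[C:2]1=[N:9][CH2:6][N:1](C2CC2)[O:8]1`. On the left stands `[CH2:6]=[N+:1]([O-:8])C1CC1`: a cyclopropyl group on N1, which carries the positive formal charge, a methylene end at C6 double-bonded to N1, and O8 with the negative formal charge. Its partner is `[N:9]#[C:2]C(F)(F)F`, with a trifluoromethyl group on C2 of the cyano group. The ethyl member starts from `C=[N+]([O-])CC` and meets the same partner.

Which bonds must change? C6 joins N9 and O8 joins C2, so C6-N9 and O8-C2 are the two new bonds. C6-N1 drops to a single bond and N9-C2 drops to a double bond. The product `FC(F)(F)C1=NCN(C2CC2)O1` holds a ring of five atoms, and `CCN1CN=C(C(F)(F)F)O1` has the ethyl group in the place of the cyclopropyl group.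

Where does the one change sit? The varied group stands on N1. This atom forms no new bond, while both of its ring neighbours, C6 and O8, each take one. The change therefore lies on a reacting atom, directly next to both sites of bond formation.

That leaves several open questions. Does the barrier move when cyclopropyl gives way to ethyl, and in which direction? Do the two new bonds stand at different stages in the two transition states? Does the charge on the reacting atoms shift? Where does each step end?

The barrier comes next, and an energy needs its terms: what follows is electronic energy at ωB97M-V/def2-TZVP on geometries from B3LYP-D3(BJ)/def2-SVP in the gas phase wherever nothing else is named, with each barrier counted from the separated molecules. Set side by side, going from the cyclopropyl member to the ethyl member lowers the barrier in electronic energy above the separated molecules at ωB97M-V/def2-TZVP//B3LYP-D3(BJ)/def2-SVP in the gas phase by 1.3 kcal/mol, from 6.2 kcal/mol to 4.9 kcal/mol.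

Now the transition states. For what follows, by bond order is meant the Wiberg bond order in the IAO basis, by charge the IAO charge, at B3LYP-D3(BJ)/def2-SVP. Where on the path does each saddle point stand? In the calculation, the transition state is early in both members.

N1 has C6 on one side, and the new bond to ask about there is C6-N9. On its other side stands O8, with the new bond O8-C2. How far have these two bonds come in each member, how evenly do they change, and what charge sits on C6, O8, N9 and C2? Comparing the two optimised structures, the two members are about the same in the mean share of their change in bond order that the two forming bonds have made, the charge on C6, the charge on O8, the charge on N9, the charge on C2 and the synchronicity, all at the transition state.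

What about the end of the step, the two ring products? Here the reaction energy in electronic energy between the separate, relaxed molecules of the two sides at ωB97M-V/def2-TZVP//B3LYP-D3(BJ)/def2-SVP in the gas phase for the cyclopropyl member, -35.0 kcal/mol, is lower than that for the ethyl member, -33.9 kcal/mol.

One further pair of barriers comes from the energies of the geometry optimisations themselves. For these, the barrier in electronic energy above the separated molecules at B3LYP-D3(BJ)/def2-SVP in the gas phase for the cyclopropyl member, 3.2 kcal/mol, is higher than that for the ethyl member, 1.6 kcal/mol.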